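As drawn, the diene `[CH2:3]=[CH:9][C:5](=[CH2:7])C(F)(F)F` carries a trifluoromethyl group on C5, the internal carbon that also holds the methylene end C7 and is bonded to C9. Its partner `O=C1[CH:4]=[CH:2]C(=O)C(F)=C1` is a six-membered ring bearing two carbonyl groups and one fluorine. C2 and C4 share one ring double bond, and each is bonded to a carbonyl carbon. The fluorine stands on the other ring double bond. Two bonds form, C3-C2 and C7-C4. In the same step C2-C4, C3-C9 and C5-C7 each drop to a single bond, and C9-C5 rises to a double bond. The transition state is endo, and its reacting atoms form a ring of six atoms.

The forecaster reasoned that the two carbonyl groups and the fluorine should lower the acceptor orbital of the quinone. It expected the trifluoromethyl group to make the diene a poorer donor than plain butadiene. The forecaster judged that the two effects would partly cancel, and that the barrier would stand somewhat above that of plain butadiene with a quinone. For the overall change, the forecaster reasoned that two pi bonds would give way to two sigma bonds, and that lost conjugation in the quinone would temper the gain.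

What follows is electronic energy at ωB97M-V/def2-TZVP on geometries from B3LYP-D3(BJ)/def2-SVP in the gas phase wherever nothing else is named, with each barrier counted from the separated molecules. The saddle point of this step stands at a 12.2 kcal/mol barrier in electronic energy above the separated molecules at ωB97M-V/def2-TZVP//B3LYP-D3(BJ)/def2-SVP in the gas phase. As for that climb, the blind forecast of 18.0 kcal/mol for the barrier in electronic energy above the separated molecules at ωB97M-V/def2-TZVP//B3LYP-D3(BJ)/def2-SVP in the gas phase came out 5.8 kcal/mol too high. The overall change carries a reaction energy of -47.7 kcal/mol in electronic energy between the separate, relaxed molecules of the two sides at ωB97M-V/def2-TZVP//B3LYP-D3(BJ)/def2-SVP in the gas phase. The blind forecast of -32.0 kcal/mol for the reaction energy in electronic energy between the separate, relaxed molecules of the two sides at ωB97M-V/def2-TZVP//B3LYP-D3(BJ)/def2-SVP in the gas phase came out 15.7 kcal/mol too high.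

The same saddle point can be quoted in other kinds of energy. Zero-point energy enters first, with a 13.7 kcal/mol barrier in electronic energy with zero-point energy above the separated molecules at ωB97M-V/def2-TZVP//B3LYP-D3(BJ)/def2-SVP in the gas phase. Next comes a 13.0 kcal/mol barrier in enthalpy above the separated molecules at ωB97M-V/def2-TZVP//B3LYP-D3(BJ)/def2-SVP in the gas phase. The step to free energy brings a 27.3 kcal/mol barrier in free energy (harmonic, 1 atm) above the separated molecules at ωB97M-V/def2-TZVP//B3LYP-D3(BJ)/def2-SVP in the gas phase. The treatment of low modes after Grimme gives each vibration an entropy between that of a harmonic oscillator and that of a free rotor, closer to the rotor the softer the vibration, while zero-point energy and enthalpy stay harmonic. With that treatment the calculation reports a 28.3 kcal/mol barrier in free energy (low modes after Grimme, 1 atm) above the separated molecules at ωB97M-V/def2-TZVP//B3LYP-D3(BJ)/def2-SVP in the gas phase. The standard state is the remaining choice: the harmonic route ends at a 25.4 kcal/mol barrier in free energy (harmonic, 1 M) above the separated molecules at ωB97M-V/def2-TZVP//B3LYP-D3(BJ)/def2-SVP in the gas phase, and the route through the low modes ends at a 26.4 kcal/mol barrier in free energy (low modes after Grimme, 1 M) above the separated molecules at ωB97M-V/def2-TZVP//B3LYP-D3(BJ)/def2-SVP in the gas phase.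

All of these count from the separated molecules. The other starting point is the complex that the two molecules form, and from it the climb comes to a 17.2 kcal/mol barrier in electronic energy above the complex of the two partners at ωB97M-V/def2-TZVP//B3LYP-D3(BJ)/def2-SVP in the gas phase. The same start yields a 21.2 kcal/mol barrier in free energy (harmonic, 1 atm) above the complex of the two partners at ωB97M-V/def2-TZVP//B3LYP-D3(BJ)/def2-SVP in the gas phase. Counted from the complex of the two partners the barrier in electronic energy at B3LYP-D3(BJ)/def2-SVP in the gas phase is 7.0 kcal/mol higher than counted from the separated molecules. Keep basis-set superposition in mind: with a double-zeta basis, partners that sit close use each other's basis functions, so the complex and the saddle point both come out a few kcal/mol too low relative to the separated molecules.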